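In the step `[H]/N=[C:3](/C)[CH2:6][CH2:8][N:9](C)N>>[CH2:6]=[CH2:8].[H]/N=[C:3](/C)[N:9](C)N`, the atom C3 carries a methyl group and a double bond to an imine nitrogen bearing hydrogen, whereas N9 carries a methyl group and an amino group. Two methylene carbons, C6 and C8, form the chain that links these two centres in the reactant.

Reading across the arrow, the chain leaves as `[CH2:6]=[CH2:8]`, and the remaining fragment `[H]/N=[C:3](/C)[N:9](C)N` has C3 and N9 directly bonded. Two bonds break, C6-C3 and C8-N9. One new bond forms, N9-C3. C8-C6 rises to a double bond. At the saddle point the reacting atoms C3, C6, C8 and N9 form a ring of four atoms.

This saddle point and the minima on both sides were optimised at B3LYP-D3(BJ)/def2-SVP, and each other level discussed here is a single point on those geometries. Unless something else is named, an energy here is an electronic energy at B3LYP-D3(BJ)/def2-SVP in the gas phase, and a barrier is counted from the minimum at the reactant end of the path. The case therefore concerns one saddle point at three levels. How high is the barrier to this exchange of bonds, and how far does its value differ from level to level? Does the energy between the two ends of the path differ as well?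

One single point keeps the basis set of the optimisation. For this case, set against B3LYP-D3(BJ)/def2-SVP, B3LYP/def2-SVP//B3LYP-D3(BJ)/def2-SVP raises the barrier, counted from the minimum at the reactant end of the path, by 1.9 kcal/mol, both in electronic energy in the gas phase. Another single point uses a different functional and a different basis set. In the calculation, set against B3LYP-D3(BJ)/def2-SVP, M06-2X/def2-TZVP//B3LYP-D3(BJ)/def2-SVP raises the barrier, counted from the minimum at the reactant end of the path, by 1.2 kcal/mol, both in electronic energy in the gas phase.

Now the barriers themselves. As computed, on the geometries optimised at B3LYP-D3(BJ)/def2-SVP, the saddle point's and those of the minima on both sides, the barrier in electronic energy above the minimum at the reactant end of the path in the gas phase comes to 74.2 kcal/mol at B3LYP-D3(BJ)/def2-SVP, 76.1 kcal/mol at B3LYP/def2-SVP and 75.4 kcal/mol at M06-2X/def2-TZVP.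

The reaction energies remain. The geometry's own level gives a reaction energy in electronic energy between the minima at the two ends of the path at B3LYP-D3(BJ)/def2-SVP in the gas phase that comes to 11.2 kcal/mol. The first single point gives a reaction energy in electronic energy between the minima at the two ends of the path at B3LYP/def2-SVP//B3LYP-D3(BJ)/def2-SVP in the gas phase that comes to 9.7 kcal/mol. The second single point gives a reaction energy in electronic energy between the minima at the two ends of the path at M06-2X/def2-TZVP//B3LYP-D3(BJ)/def2-SVP in the gas phase that comes to 12.1 kcal/mol.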